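Which bonds have to be made and broken, and between which atoms, in `C[C:9]#[N+:8][C-:5](C)[C:1](C)=[O:7]>>C[c:9]1[n:8][c:5](C)[c:1](C)[o:7]1`?

The step drawn here, read from left to right, is a ring closure of a C-acyl nitrile ylide to an oxazole.

C9-O7 is the one bond to be made, and none has to be broken. In the reactant, C9 carries a methyl group and is triple-bonded to N8, which bears the formal positive charge. N8 is joined to C5, which bears the formal negative charge and a methyl group. C5 is bonded to C1, the carbonyl carbon, which has a methyl group of its own and a double bond to O7. On closure the carbonyl oxygen O7 attaches to C9, the carbon at the other end of the chain. C1-O7 drops to a single bond, C5-C1 rises to a double bond, and C9-N8 drops to a double bond. The product is a neutral five-membered ring holding O7, C9, N8, C5 and C1.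

The structures are the gas-phase ones throughout, and a solvent model is laid on them in single-point calculations; barriers are heights above the reactant at its lowest located minimum; all barriers rest on electronic energies from B3LYP-D3(BJ)/def2-SVP. This step has a barrier of 2.1 kcal/mol in the gas phase and one of 2.9 kcal/mol in a conductor-like polarizable continuum model of toluene; the shift with the change of medium is +0.8 kcal/mol. In the class as counted, 38 steps, this change of medium moves the barrier by +0.6 kcal/mol in the median; +0.3 kcal/mol to +0.9 kcal/mol covers eight of ten steps; this step belongs to those counted and lies within that span. As for a further step of this class, its barrier in the gas phase plus 0.6 kcal/mol stands for the one in the conductor-like model of toluene; the margin that goes with the estimate is 0.3 kcal/mol, the span's greatest distance from the median; the margin tells how well the one medium's barrier can stand in for the other's, nothing on the continuum model's accuracy. On the present step 2.1 kcal/mol plus 0.6 kcal/mol comes out at 2.7 kcal/mol; the calculation in the conductor-like model of toluene gives 2.9 kcal/mol, so that 0.2 kcal/mol lies between the two, inside the margin; had nothing been added, 0.8 kcal/mol would lie between the two.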